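The question is which bonds change when this ketene meets formaldehyde, how high the barrier of the step is, and what margin its class offers for a further reaction. In the reaction as drawn, `CC(C)C[C:9]([C:10](C)=[O:3])=[C:7]=[O:8].[CH2:1]=[O:2]>>CC(C)C[C:9]1=[C:10](C)[O:3][CH2:1][O:2][C:7]1=[O:8]`, C9 is the substituted end of the ketene: it carries an isobutyl group, attached by its methylene end with the branching carbon next along, and an acetyl group. The carbonyl carbon of that acetyl group is C10, which bears a methyl group and a double bond to O3. C7 stands between C9 and O8, with a double bond to each. The second molecule is formaldehyde, in which C1 bears two hydrogens and a double bond to O2. These two hydrogens are the only ones on the atoms that carry labels.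

As drawn, from left to right, this step is a [4+2] cycloaddition of an alpha-oxoketene with a carbonyl compound to a 1,3-dioxin-4-one.

Two bonds form, and each links the two molecules: O3-C1 forms between the acetyl oxygen and the formaldehyde carbon, and C7-O2 forms between the ketene carbon C7 and the formaldehyde oxygen. In the acetyl group, O3-C10 drops to a single bond. In the ketene, C9-C7 drops to a single bond. In formaldehyde, C1-O2 drops to a single bond. C10-C9 rises to a double bond. Each atom keeps the neighbours it had, and O8 is drawn with a double bond to C7 on both sides of the arrow.

The product has a new six-membered ring made of C9, C10, O3, C1, O2 and C7. In it, C1 is a methylene carbon between two oxygens, C10 bears the methyl group and O3, C9 bears the isobutyl group, and C7 bears O2 and O8 as an ester group.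

In this class two molecules meet at the saddle point; level, geometries and harmonic frequencies: B3LYP-D3(BJ)/def2-SVP; ideal gases, 298.15 K, 1 atm each; barriers count from the separated molecules. Added here are the changes in zero-point energy and thermal enthalpy and the entropy term, which is minus the temperature times the change in entropy. 2.2 kcal/mol in electronic energy, 17.7 kcal/mol in free energy: a correction of +15.5 kcal/mol. The entropy term alone comes to +14.2 kcal/mol: at the saddle point two molecules move as one unit, and free motion has turned into vibration. 66 reactions counted for the class: a median correction of +15.2 kcal/mol, four in five between +14.0 kcal/mol and +16.2 kcal/mol; here it lies inside that range. Among these reactions a correction of +15.2 kcal/mol brought the electronic barrier to the one in free energy, within a margin of 1.2 kcal/mol, in at least four cases in five. Here: 2.2 kcal/mol plus 15.2 kcal/mol makes 17.4 kcal/mol, against 17.7 kcal/mol computed: 0.3 kcal/mol apart, inside the margin.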